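`O=[C:3]([CH:7]=[N+:8]=[N-:9])[CH2:2]C1OCCO1>>[N:9]#[N:8].O=[C:3]=[CH:7][CH2:2]C1OCCO1`

`CCO[CH2:2][C:3](=O)[CH:7]=[N+:8]=[N-:9]>>CCO[CH2:2][CH:7]=[C:3]=O.[N:8]#[N:9]`

One class holds both reactions shown: taken from left to right as drawn, either one is a Wolff rearrangement.

The single change between the two structures is the group on C2: the 1,3-dioxolan-2-yl member carries a five-membered ring with two oxygen atoms there, and the ethoxy member carries an ethyl group joined through oxygen. In either member the left-hand side is one molecule. Its C3 bears a doubly bonded oxygen and single bonds to C2 and C7, and C7 carries the chain N8-N9, with a formal positive charge on N8 and a formal negative charge on N9. The right-hand side is two uncharged molecules. One is dinitrogen, made of N8 and N9; the other has the sequence oxygen, C3, C7, C2. Both members change the same bonds. The C2-C7 bond forms, and the C2-C3 and C7-N8 bonds break. C3-C7 rises to a double bond, and N8-N9 rises to a triple bond. On both sides the changed group stands directly on C2, one of the atoms whose bonds change. It is bonded to C2 through a ring carbon lying between the two ring oxygens in the 1,3-dioxolan-2-yl member, and through its oxygen in the ethoxy member.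

The level B3LYP-D3(BJ)/def2-SVP and the gas phase are common to the four reaction energies; lower means further towards the negative; at 1.0 kcal/mol or less apart, two reaction energies are too close to call; reactants and products keep the structures optimised at B3LYP-D3(BJ)/def2-SVP, where their harmonic frequencies are computed as well; either member's reaction energy is a difference between the separate, relaxed molecules of the two sides: right-hand side less left-hand side; the conditions behind a free energy are an ideal gas at 1 atm for each molecule, and 298.15 K; two product molecules have more free motion than the one reactant had, and only the free energy counts that gain of entropy. In electronic energy the reaction energy of the 1,3-dioxolan-2-yl member is -23.7 kcal/mol and that of the ethoxy member -22.2 kcal/mol; the 1,3-dioxolan-2-yl member's reaction energy is the lower of the two, by 1.5 kcal/mol. In free energy the 1,3-dioxolan-2-yl member shows a reaction energy of -36.0 kcal/mol, the ethoxy member one of -35.0 kcal/mol; the two differ by 1.0 kcal/mol: too close to call. The difference, the ethoxy member's reaction energy less the 1,3-dioxolan-2-yl member's, is itself a reaction energy: that of a formal exchange, the ethoxy member's reaction run forwards and the 1,3-dioxolan-2-yl member's run backwards. The step from electronic energy to free energy changes the reaction energy of the 1,3-dioxolan-2-yl member by -12.3 kcal/mol and that of the ethoxy member by -12.8 kcal/mol; with its sign, the difference is +1.5 kcal/mol before and +1.0 kcal/mol after the change, 0.5 kcal/mol apart. The count for this class covers 135 pairs built from 108 reactions: a pair's difference changes by a median of 0.4 kcal/mol, against 12.5 kcal/mol for a reaction energy alone, both as sizes; in eight pairs out of ten the change is 0.7 kcal/mol or less; 63 pairs can be ranked in electronic energy, and in free energy the ranking is unchanged in 48, reversed in none and lost, as too close, in 15; that count includes this pair. In the case of one more pair from this class, take the difference as it stands in electronic energy and use that value in free energy: eight pairs out of ten stay within 0.7 kcal/mol; in 48 of the 63 ranked pairs the lower member stays the same; one reaction energy alone shifts by 12.5 kcal/mol in the median, at least double the 0.4 kcal/mol of a difference; whether the harmonic treatment is right in itself, these counts do not say. Held against that rule, this pair's difference changes by 0.5 kcal/mol, within the rule's 0.7 kcal/mol; the ranking that can be given in electronic energy, with the 1,3-dioxolan-2-yl member lower, is too close to call in free energy.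

How often such an estimate holds was counted on some computed cases of the class; for further cases it may hold less often.

With the geometries unchanged, a better level, ωB97M-V/def2-TZVP, gives electronic reaction energies of -35.3 kcal/mol for the 1,3-dioxolan-2-yl member and -34.0 kcal/mol for the ethoxy member.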